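How high is the barrier of the step `CO[c:2]1[cH:6][cH:9]o[cH:1]1.COC(OC)[CH:5]=[O:4]>>COC(OC)[C@H:5]1[C@@H:9]2O[C@@H:1]([C:2](OC)=[CH:6]2)[O:4]1`, and how far does the number differ from level to level on the same structures?

In `CO[c:2]1[cH:6][cH:9]o[cH:1]1` the methoxy group sits on C2. C2 is bonded to C1, one of the two ring carbons next to the ring oxygen; the other is C9, and C6 links C9 to C2. In `COC(OC)[CH:5]=[O:4]` the aldehyde carbon C5 carries the dimethoxymethyl group and is double-bonded to O4. Comparing these structures with the product `COC(OC)[C@H:5]1[C@@H:9]2O[C@@H:1]([C:2](OC)=[CH:6]2)[O:4]1`, two bonds form, C9-C5 and C1-O4. C5-O4 drops to a single bond, C9-C6 drops to a single bond, C2-C1 drops to a single bond, and C6-C2 rises to a double bond. As drawn, from left to right, this step is a hetero-Diels-Alder reaction of a diene with a heterodienophile.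

At the saddle point the reacting atoms form a ring of six atoms, and the transition state is endo, with dimethoxymethyl as the reference group. The saddle point and the minima on both sides were optimised at B3LYP-D3(BJ)/def2-SVP; each other level is a single point on those geometries.

Two questions are open. How high is the barrier at the level of the geometries? What does each single point give for the barrier and the reaction energy, and how large is its shift?

Here the level is B3LYP-D3(BJ)/def2-SVP in the gas phase, energies are told in electronic energy and a barrier is measured from the separated molecules, save where something else is named. For the saddle point, the calculation gives a barrier of 18.3 kcal/mol at B3LYP-D3(BJ)/def2-SVP in the gas phase, in electronic energy, above the separated molecules. Between the two sides, the step has a reaction energy of -3.7 kcal/mol at B3LYP-D3(BJ)/def2-SVP in the gas phase, in electronic energy, between the separate, relaxed molecules of the two sides.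

The next level keeps the functional and changes the basis set. Its single point on the saddle point yields a barrier of 21.6 kcal/mol at B3LYP-D3(BJ)/def2-TZVP//B3LYP-D3(BJ)/def2-SVP in the gas phase, in electronic energy, above the separated molecules. For the two sides, the same level yields a reaction energy of 1.0 kcal/mol at B3LYP-D3(BJ)/def2-TZVP//B3LYP-D3(BJ)/def2-SVP in the gas phase, in electronic energy, between the separate, relaxed molecules of the two sides. As for the shift, from B3LYP-D3(BJ)/def2-SVP to B3LYP-D3(BJ)/def2-TZVP//B3LYP-D3(BJ)/def2-SVP the barrier, counted from the separated molecules, rises by 3.3 kcal/mol; both barriers are in electronic energy in the gas phase.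

The remaining level changes functional and basis set alike. On the saddle point, this single point comes to a barrier of 21.0 kcal/mol at ωB97X-D/6-311+G(d,p)//B3LYP-D3(BJ)/def2-SVP in the gas phase, in electronic energy, above the separated molecules. The two sides are separated by a reaction energy of -5.5 kcal/mol at ωB97X-D/6-311+G(d,p)//B3LYP-D3(BJ)/def2-SVP in the gas phase, in electronic energy, between the separate, relaxed molecules of the two sides. Finally, from B3LYP-D3(BJ)/def2-SVP to ωB97X-D/6-311+G(d,p)//B3LYP-D3(BJ)/def2-SVP the barrier, counted from the separated molecules, rises by 2.7 kcal/mol; both barriers are in electronic energy in the gas phase.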